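Two bonds have to form in `O=[C:2]=[C:6](Cl)Cl.CC[C:7]#[C:9]C1CCC1>>CC[C:7]1=[C:9](C2CCC2)[C:2](=O)[C:6]1(Cl)Cl`: C6-C7 and C2-C9. No bond is drawn as breaking outright: C6-C2 drops to a single bond, and C9-C7 goes from a triple to a double bond. C2 and C6 come from `O=[C:2]=[C:6](Cl)Cl`, C7 and C9 from the alkyne `CC[C:7]#[C:9]C1CCC1`. The product `CCC1=C(C2CCC2)C(=O)C1(Cl)Cl` contains a new ring of four carbon atoms.

The second reaction differs in one group: the cyclobutyl group on C9 is replaced by a tert-butyl group, giving the alkyne `CC[C:7]#[C:9]C(C)(C)C` and the product `CC[C:7]1=[C:9](C(C)(C)C)[C:2](=O)[C:6]1(Cl)Cl`. The ethyl group on C7 and the reagent `O=[C:2]=[C:6](Cl)Cl` remain unchanged. The varied group sits directly on a reacting atom: C9 is one end of the new bond C2-C9, while C6-C7 closes at C7, the alkyne carbon next to C9. Two questions open up. How high is the barrier with each group? And what does each transition state look like at the bond reaching C9 and at the bond reaching C7?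

For the energies, here the level is ωB97M-V/def2-TZVP//B3LYP-D3(BJ)/def2-SVP in the gas phase, energies are told in electronic energy and a barrier is measured from the complex of the two partners, save where something else is named. In the calculation, from the cyclobutyl member to the tert-butyl member the barrier in electronic energy above the complex of the two partners at ωB97M-V/def2-TZVP//B3LYP-D3(BJ)/def2-SVP in the gas phase goes down by 1.3 kcal/mol, from 15.5 kcal/mol to 14.2 kcal/mol.

For the transition states, by bond order is meant the Wiberg bond order in the IAO basis, by charge the IAO charge, at B3LYP-D3(BJ)/def2-SVP. The bond at the varied position comes up for inspection now. How long is C2-C9 in each member? C2-C9 at the transition state of the tert-butyl member, 1.80 Å, is longer than that bond at the transition state of the cyclobutyl member, 1.69 Å. Which of the two new bonds has come further in each member? At the transition state of the cyclobutyl member, C2-C9 is further along than C6-C7, and at the transition state of the tert-butyl member, C2-C9 is further along than C6-C7. Then comes the bond at C7, one atom away from the group. C6-C7 at the transition state of the tert-butyl member, 2.82 Å, is longer than that bond at the transition state of the cyclobutyl member, 2.75 Å.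

Where on the path do these structures stand? The transition state is early in both members. What of the charges on the four reacting carbon atoms? The two members are about the same in the charge on C6, the charge on C2, the charge on C9 and the charge on C7, all at the transition state. At the end of the path stand the two products, and the reaction energy in electronic energy between the minima at the two ends of the path at ωB97M-V/def2-TZVP//B3LYP-D3(BJ)/def2-SVP in the gas phase for the tert-butyl member, -50.8 kcal/mol, is higher than that for the cyclobutyl member, -53.2 kcal/mol.

Does the C6-C7 distance at the transition state go along with the barrier here?

In this pair the lower barrier in electronic energy above the complex of the two partners at ωB97M-V/def2-TZVP//B3LYP-D3(BJ)/def2-SVP in the gas phase goes with the longer C6-C7 distance at the transition state.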